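The forecaster thought at once of a shift in which a chain of six carbons reorganises through a ring. I follow that thought before I look at any number.

Here is what I can read off the structures. The reactant is `CCC(=O)[C@@:9](C)([CH2:8][CH:4]=[CH2:1])[CH:3]=[CH2:6]`. C9 carries four carbon groups: a methyl group, the ketone carbon, the allyl arm through C8, and the vinyl arm through C3. The allyl arm runs C8, C4, C1. The vinyl arm runs C3, C6. The product is `CCC(=O)/[C:9](C)=[CH:3]/[CH2:6][CH2:1][CH:4]=[CH2:8]`. C1-C6 forms. C8-C9 breaks. C4-C8 rises to a double bond. C9-C3 rises to a double bond. C1-C4 drops to a single bond. C3-C6 drops to a single bond. The reacting atoms form a ring of six atoms at the transition state, a chair, with the ketone carbonyl group s-cis to the developing C9-C3 double bond.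

Now the forecaster's argument. The forecaster reasoned that the new double bond at C9 would be conjugated with the carbonyl group. It reasoned that a terminal alkene would be traded for a trisubstituted one, so the step should release energy. The forecaster argued that the ketone group would stabilise the delocalised character developing at C9 in the transition state. It thought that the two substituents on C9 would press the arms toward each other. From both points the forecaster expected a barrier below that of a plain diene. The forecaster also assumed that cleavage at the fully substituted carbon would be assisted. It concluded that the transition state should come early on the path. The breaking bond was expected to be only a little stretched, and the forming contact was expected to be still long.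

I commit to that picture and turn to the optimised structures. I start with geometry. The new bond comes up as C1-C6 at 2.22 Å at the transition state, and it ends as C1-C6 at 1.55 Å at the product end of the path. On this distance, the blind forecast of 2.35 Å for C1-C6 at the transition state was 0.13 Å too long, which counts as a hit. Next the bond to the quaternary carbon. It starts as C8-C9 at 1.55 Å at the reactant end of the path, and the saddle point has C8-C9 at 2.17 Å at the transition state. The forecast of 2.10 Å for C8-C9 was 0.07 Å too short, which counts as a hit.

Lengths are one measure. I want bond orders too. A convention is needed: charges are IAO charges and bond orders are Wiberg bond orders in the IAO basis, at B3LYP-D3(BJ)/def2-SVP. The saddle point carries a C1-C6 bond order of 0.38 at the transition state and a C8-C9 bond order of 0.40. The four bonds of the two arms come next. I find a C4-C8 bond order of 1.43 and a C9-C3 bond order of 1.34. Beside them stand a C1-C4 bond order of 1.49 and a C3-C6 bond order of 1.52. How far along is all this? In the calculation, the two forming and breaking bonds have made 48% of their change in bond order on average. As for where the saddle point lies, the blind forecast that the transition state would be early does not hold: this is a central transition state.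

I check the path itself. The path runs in one stage. The saddle point has a single imaginary frequency of 448i cm-1.

Now the energies. The convention once: energies are given in enthalpy at ωB97M-V/def2-TZVP//B3LYP-D3(BJ)/def2-SVP in the gas phase, unless something else is named, and a barrier is counted from the minimum at the reactant end of the path. Across the whole step the calculation gives a reaction energy of -3.3 kcal/mol in enthalpy between the minima at the two ends of the path at ωB97M-V/def2-TZVP//B3LYP-D3(BJ)/def2-SVP in the gas phase. The climb is what I came for. It comes out as a 33.2 kcal/mol barrier in enthalpy above the minimum at the reactant end of the path at ωB97M-V/def2-TZVP//B3LYP-D3(BJ)/def2-SVP in the gas phase. For the height, the blind forecast of 27.0 kcal/mol for the barrier in enthalpy above the minimum at the reactant end of the path at ωB97M-V/def2-TZVP//B3LYP-D3(BJ)/def2-SVP in the gas phase was 6.2 kcal/mol too low.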